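`C[C@H:1]1[C:2](=O)[NH:5][C@@H:7]1O`

How does this ring come apart into two molecules?

The ring of atoms C1, C2, N5 and C7 is where the bonds change, and the reaction as drawn is `C[C@H:1]1[C:2](=O)[NH:5][C@@H:7]1O>>C/[CH:1]=[CH:7]/O.O=[C:2]=[NH:5]`. A carbon-carbon bond breaks, a carbon-nitrogen bond breaks, a carbon-carbon single bond becomes a double bond and a carbon-nitrogen single bond becomes a double bond: this pattern the step shares with the other members of its class, steps that start from one molecule, all from two public data sets, all recomputed at one level. Membership goes by the changing bonds and by which of them share an atom, not by what else the molecule bears; the largest member has 9 non-hydrogen atoms.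

The reactant, `C[C@H:1]1[C:2](=O)[NH:5][C@@H:7]1O`, is one molecule with one four-membered ring, a lactam. C2 is the carbonyl carbon of the amide: it bears a doubly bonded oxygen and stands between C1 and N5. N5 is the amide nitrogen and bears one hydrogen. C7 stands between N5 and C1 and bears a hydroxyl group and one hydrogen. C1 stands between C7 and C2 and bears a methyl group and one hydrogen. Both C1 and C7 are stereocentres as drawn.

Two ring bonds break, C1-C2 and C7-N5, and these two share no atom. The other two ring bonds are C7-C1 and N5-C2: C7-C1 rises to a double bond, and N5-C2 rises to a double bond. At the saddle point the four reacting atoms form a ring of four. Two molecules leave the step: `C/[CH:1]=[CH:7]/O`, an enol, whose new double bond joins C1, bearing the methyl group, to C7, bearing the hydroxyl group; and `[NH:5]=[C:2]=O`, in which C2 is doubly bonded to both its oxygen and N5.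

Both barriers count from the minimum at the reactant end of the path, at B3LYP-D3(BJ)/def2-SVP, with geometries and harmonic frequencies of that level, as an ideal gas at 298.15 K and 1 atm; in this class one molecule passes through the saddle point. Zero-point energy, thermal enthalpy and entropy all change on the way up; the first two changes, and minus the temperature times the third, make the electronic barrier a free energy of activation. In electronic energy the barrier is 40.6 kcal/mol, in free energy 38.4 kcal/mol: this step's correction comes to -2.2 kcal/mol. The entropy term alone comes to -0.3 kcal/mol: a single molecule keeps its translation and nearly all its rotation on the way to the saddle point. In the 77 steps counted for this class the median correction is -3.5 kcal/mol, four in five from -4.7 kcal/mol to -2.2 kcal/mol; this step's correction lies at the upper end of that range. To estimate a further step of this class, take 3.5 kcal/mol off its electronic barrier and expect to be within 1.3 kcal/mol, as for at least four in five counted steps. Checked on this step itself: 37.1 kcal/mol from the rule, 38.4 kcal/mol from the calculation, a distance of 1.3 kcal/mol, inside the margin.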